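`O=[N+]([O-])c1ccc([C:8]#[N+:7][CH2-:3])cc1.C=[C:5]=[CH2:6]>>C=[C:5]1[C:8](c2ccc([N+](=O)[O-])cc2)=[N:7][CH2:3][CH2:6]1`

`c1ccc([C:8]#[N+:7][CH2-:3])cc1.C=[C:5]=[CH2:6]>>C=[C:5]1[C:8](c2ccccc2)=[N:7][CH2:3][CH2:6]1`

One class holds both reactions shown: taken from left to right as drawn, either one is a 1,3-dipolar cycloaddition of a nitrile ylide to an alkene.

The single change between the two structures is the group on C8: the 4-nitrophenyl member carries a 4-nitrophenyl group there, the phenyl member a phenyl group. On the left-hand side of each reaction stand two molecules. One is the nitrile ylide, in which C8 is triple-bonded to N7 and N7 is bonded to the methylene carbon C3; N7 bears a formal positive charge and C3 a formal negative charge. The other is allene, the identical partner in both members, with C5 as its central carbon and C6 as one of its two terminal carbons. The right-hand side of each reaction is one molecule containing a five-membered ring. Going round that ring, the atoms are C5, C8, N7, C3 and C6. Two bonds form in both members: C8-C5 and C3-C6. C5-C6 drops to a single bond. The triple bond of the ylide stands as a double bond in the ring, and the formal charges are gone. No bond is lost outright: every pair of atoms bonded on the left-hand side is bonded on the right-hand side. On both sides the changed group sits on C8, an atom that takes part in a new bond. Its benzene ring is attached directly to C8. The nitro group of the 4-nitrophenyl member stands further off, on the ring carbon para to that attachment, and the phenyl member has a hydrogen atom at that position.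

Two reaction energies within 1.0 kcal/mol of each other are too close to call; otherwise the more negative one is named as the lower; the four reaction energies are electronic energies, computed for the gas phase; both reaction energies are defined alike: the difference between the separate, relaxed molecules of the two sides, with the left-hand side subtracted; the same structures, those optimised at B3LYP-D3(BJ)/def2-SVP, are used at both levels. At B3LYP-D3(BJ)/def2-SVP, -84.1 kcal/mol is computed as the reaction energy of the 4-nitrophenyl member, -83.5 kcal/mol as that of the phenyl member; the two differ by 0.6 kcal/mol: too close to call. The reaction energies at ωB97M-V/def2-TZVP are -89.6 kcal/mol (the 4-nitrophenyl member) and -88.3 kcal/mol (the phenyl member); the difference comes to 1.3 kcal/mol, and the lower value belongs to the 4-nitrophenyl member. On paper, the phenyl member's reaction forwards and the 4-nitrophenyl member's backwards add up to an exchange, whose energy is the phenyl member's reaction energy less the 4-nitrophenyl member's. The step from B3LYP-D3(BJ)/def2-SVP to ωB97M-V/def2-TZVP changes the reaction energy of the 4-nitrophenyl member by -5.5 kcal/mol and that of the phenyl member by -4.8 kcal/mol; with its sign, the difference is +0.6 kcal/mol before and +1.3 kcal/mol after the change, 0.7 kcal/mol apart. Within the class (328 counted pairs from 315 reactions), 0.5 kcal/mol is the median size of a difference's change, 6.4 kcal/mol that of a reaction energy's shift; in eight pairs out of ten the change is 1.1 kcal/mol or less; ranking is possible at B3LYP-D3(BJ)/def2-SVP for 225 pairs: at ωB97M-V/def2-TZVP the ranking comes out the same in 201, opposite in none, too close to call in 24; this pair was itself counted for the class. On a further pair from this class, carry the difference at B3LYP-D3(BJ)/def2-SVP over unchanged; eight times out of ten the difference at ωB97M-V/def2-TZVP lies within 1.1 kcal/mol of that; in 201 of the 225 ranked pairs the lower member stays the same; for a single reaction energy the median shift is 6.4 kcal/mol: at least twice a difference's 0.5 kcal/mol; agreement between the two settings is counted; the accuracy of either level is a separate matter. This pair: a change of 0.7 kcal/mol in the difference, within the 1.1 kcal/mol that covers eight pairs in ten; no ranking can be given at B3LYP-D3(BJ)/def2-SVP; at ωB97M-V/def2-TZVP the 4-nitrophenyl member is the lower.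

How often such an estimate holds was counted on some computed cases of the class; for further cases it may hold less often.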